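Let us start with what is on the board. The first molecule, `[O-:1][N+:2]#[C:7]C1CC1`, is a nitrile oxide: a chain of C7, N2 and O1, with a formal positive charge on N2, a formal negative charge on O1 and a cyclopropyl group on C7. The second molecule, `C[C:3]1=[CH:9]C1`, is a three-membered ring with a double bond between C3 and C9. C3 carries the methyl group, C9 carries one hydrogen, and a methylene carbon joins them to close the ring.

So each end of the chain, C7 and O1, has to find a partner among C3 and C9, and there are two ways to lay one molecule across the other. On the path we call methyl-bearing carbon at oxygen, `C1CC1[C:7]#[N+:2][O-:1].C[C:3]1=[CH:9]C1>>C[C@:3]12C[C@H:9]1[C:7](C1CC1)=[N:2][O:1]2`, the new bonds are C7-C9 and O1-C3. On the path we call methyl-bearing carbon at carbon, `C1CC1[C:7]#[N+:2][O-:1].C[C:3]1=[CH:9]C1>>C[C@@:3]12C[C@@H:9]1[O:1][N:2]=[C:7]2C1CC1`, the new bonds are C7-C3 and O1-C9. In both, two bonds form and the reacting atoms close a ring of five atoms. The double bond between C3 and C9 drops to a single bond on either path, and the triple bond between C7 and N2 drops to a double bond. Where O1 bonds to C3, the methyl-bearing carbon ends up next to oxygen; where C7 bonds to C3, the carbon bearing the methyl group and the carbon bearing the cyclopropyl group end up as neighbours.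

What would one expect from the structures alone? The forecaster reasoned that the methyl group on C3 would push electron density into the double bond. The forecaster reasoned that C9 would then carry the larger share of the highest occupied orbital. The forecaster thought that C7 would be the electrophilic end of the chain, and that the stronger bonding interaction would therefore pair C7 with C9 and leave the oxygen to close onto C3. A second argument came from the substituents. The forecaster reasoned that the other path would bring the cyclopropyl group and the methyl group into closer contact, while the small oxygen should be much less troubled by a quaternary partner. The forecaster argued that both arguments would point the same way. The forecaster expected that the methyl-bearing carbon at oxygen path would have the lower barrier, and it judged that the gap could be named as a figure.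

Unless something else is named, an energy here is an electronic energy at ωB97M-V/def2-TZVP on geometries from B3LYP-D3(BJ)/def2-SVP in the gas phase, and a barrier is counted from the separated molecules. As to the two barriers, the blind forecast that the methyl-bearing carbon at oxygen path would have the lower barrier holds: the barrier in electronic energy above the separated molecules at ωB97M-V/def2-TZVP//B3LYP-D3(BJ)/def2-SVP in the gas phase on the methyl-bearing carbon at oxygen path, 9.8 kcal/mol, is lower than that on the methyl-bearing carbon at carbon path, 11.8 kcal/mol. The blind forecast of 2.0 kcal/mol for the gap by which the methyl-bearing carbon at oxygen path would lie below the other, both barriers taken in electronic energy above the separated molecules at ωB97M-V/def2-TZVP//B3LYP-D3(BJ)/def2-SVP in the gas phase, came out exactly right, which counts as a hit.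

We still owe the structures behind those barriers. Now we walk each path to its transition state and ask what the atoms are doing there. Charges are IAO charges and bond orders are Wiberg bond orders in the IAO basis, at B3LYP-D3(BJ)/def2-SVP. How far have the two new bonds come at each saddle point? C7-C9 has made 22% of its change in bond order at the transition state of the methyl-bearing carbon at oxygen path, and O1-C3 has made 16% of its change in bond order. Turning to the other pairing, C7-C3 has made 22% of its change in bond order at the transition state of the methyl-bearing carbon at carbon path, and O1-C9 has made 19% of its change in bond order. The transition state is early in both paths.

Now the two barriers go side by side. The barrier in electronic energy above the separated molecules at ωB97M-V/def2-TZVP//B3LYP-D3(BJ)/def2-SVP in the gas phase of the methyl-bearing carbon at oxygen path lies 2.0 kcal/mol below that of the methyl-bearing carbon at carbon path. The methyl-bearing carbon at oxygen path is favoured over the methyl-bearing carbon at carbon path, of the paths computed.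

What can we read off the two transition states beside each other? We look at C7, the carbon with the cyclopropyl group on both paths: the charge on C7 at the transition state of the methyl-bearing carbon at carbon path, 0.02 e, and that at the transition state of the methyl-bearing carbon at oxygen path, 0.03 e, are about the same. Then the other reacting atoms, one pairing at a time. For the pairing of C7 with C9 we have a charge of -0.34 e on O1 at the transition state of the methyl-bearing carbon at oxygen path, a charge of -0.20 e on C9 and a charge of 0.06 e on C3. For the pairing of C7 with C3 the same three atoms have a charge of -0.32 e on O1 at the transition state of the methyl-bearing carbon at carbon path, a charge of -0.02 e on C3 and a charge of -0.13 e on C9.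

Now the far side of each path, the two products `C[C@]12C[C@H]1C(C1CC1)=NO2` and `C[C@@]12C[C@@H]1ON=C2C1CC1`. The reaction energy in electronic energy between the separate, relaxed molecules of the two sides at ωB97M-V/def2-TZVP//B3LYP-D3(BJ)/def2-SVP in the gas phase on the methyl-bearing carbon at carbon path, -72.7 kcal/mol, is higher than that on the methyl-bearing carbon at oxygen path, -74.7 kcal/mol. We close on the same two transition states once again: the barrier in electronic energy above the separated molecules at B3LYP-D3(BJ)/def2-SVP in the gas phase on the methyl-bearing carbon at carbon path, 7.8 kcal/mol, is higher than that on the methyl-bearing carbon at oxygen path, 6.0 kcal/mol.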